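Take the structures as drawn: `COc1cc[n:5]cc1.CC(C)[CH2:1][Br:7]>>COc1cc[n+:5]([CH2:1]C(C)C)cc1.[Br-:7]`. One molecule has N5 as the nitrogen of a six-membered ring, with a methoxy group on the ring carbon opposite it. In the other, C1 is a methylene carbon bearing Br7, and its remaining neighbour is a carbon with two methyl groups. On the right, N5 carries a positive charge and Br7 stands alone as an anion. N5-C1 forms and C1-Br7 breaks.

As drawn, from left to right, this step is a Menshutkin-type alkylation of an azine at nitrogen by an alkyl halide.

What can be asked before any calculation? How hard the passage should be, and where it should end. The forecaster reasoned that the methoxy group would make the lone pair on N5 more available and lower the barrier. It reasoned that the branched carbon next to C1 would interfere with the incoming nitrogen and raise the barrier. The forecaster expected the one effect to offset the other. The forecaster expected the step to run downhill.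

A sceptic asks what sort of barrier is meant. Before a height can mean anything, the convention has to be fixed: unless something else is named, an energy here is an electronic energy at ωB97M-V/def2-TZVP on geometries from B3LYP-D3(BJ)/ma-def2-SVP (with p functions on hydrogen) in a conductor-like polarizable continuum model of acetonitrile, and a barrier is counted from the separated molecules; the geometries were optimised in that medium too. The calculation finds a barrier in electronic energy above the separated molecules at ωB97M-V/def2-TZVP//B3LYP-D3(BJ)/ma-def2-SVP (with p functions on hydrogen) in a conductor-like polarizable continuum model of acetonitrile that comes to 17.7 kcal/mol. The blind forecast of 23.0 kcal/mol for the barrier in electronic energy above the separated molecules at ωB97M-V/def2-TZVP//B3LYP-D3(BJ)/ma-def2-SVP (with p functions on hydrogen) in a conductor-like polarizable continuum model of acetonitrile came out 5.3 kcal/mol too high.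

Is one number enough? The kinds of energy have to be walked through in turn, starting from that bare value. What do the vibrations contribute at the start? The calculation next offers a barrier in electronic energy with zero-point energy above the separated molecules at ωB97M-V/def2-TZVP//B3LYP-D3(BJ)/ma-def2-SVP (with p functions on hydrogen) in a conductor-like polarizable continuum model of acetonitrile that comes to 18.0 kcal/mol. The next kind on the way is a barrier in enthalpy above the separated molecules at ωB97M-V/def2-TZVP//B3LYP-D3(BJ)/ma-def2-SVP (with p functions on hydrogen) in a conductor-like polarizable continuum model of acetonitrile that comes to 18.4 kcal/mol. Where does free energy leave it? The first answer is a barrier in free energy (harmonic, 1 atm) above the separated molecules at ωB97M-V/def2-TZVP//B3LYP-D3(BJ)/ma-def2-SVP (with p functions on hydrogen) in a conductor-like polarizable continuum model of acetonitrile that comes to 28.4 kcal/mol. The second answer is a barrier in free energy (low modes after Grimme, 1 atm) above the separated molecules at ωB97M-V/def2-TZVP//B3LYP-D3(BJ)/ma-def2-SVP (with p functions on hydrogen) in a conductor-like polarizable continuum model of acetonitrile that comes to 30.4 kcal/mol.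

The standard state is still open. The standard state of a dissolved species is the reference concentration or pressure to which its free energy is referred. On the other standard state, one value is a barrier in free energy (harmonic, 1 M) above the separated molecules at ωB97M-V/def2-TZVP//B3LYP-D3(BJ)/ma-def2-SVP (with p functions on hydrogen) in a conductor-like polarizable continuum model of acetonitrile that comes to 26.5 kcal/mol. Its partner is a barrier in free energy (low modes after Grimme, 1 M) above the separated molecules at ωB97M-V/def2-TZVP//B3LYP-D3(BJ)/ma-def2-SVP (with p functions on hydrogen) in a conductor-like polarizable continuum model of acetonitrile that comes to 28.5 kcal/mol.

How much hangs on the functional? Keeping the structures of the saddle point and of the minima on both sides as B3LYP-D3(BJ)/ma-def2-SVP (with p functions on hydrogen) gave them, the barrier in electronic energy above the separated molecules in a conductor-like polarizable continuum model of acetonitrile is 12.5 kcal/mol at B3LYP-D3(BJ)/ma-def2-SVP (with p functions on hydrogen), 18.5 kcal/mol at M06-2X/def2-TZVP, 16.5 kcal/mol at PBE0-D3(BJ)/def2-TZVP and 17.7 kcal/mol at ωB97M-V/def2-TZVP.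

And what does the medium contribute? Going from the gas phase to a conductor-like polarizable continuum model of dichloromethane at B3LYP-D3(BJ)/ma-def2-SVP (with p functions on hydrogen), both on the geometries optimised in a conductor-like polarizable continuum model of acetonitrile, in electronic energy, lowers the barrier, counted from the separated molecules, by 4.6 kcal/mol. For the medium of the geometry, going from the gas phase to a conductor-like polarizable continuum model of acetonitrile at B3LYP-D3(BJ)/ma-def2-SVP (with p functions on hydrogen), both on the geometries optimised in a conductor-like polarizable continuum model of acetonitrile, in electronic energy, lowers the barrier, counted from the separated molecules, by 5.2 kcal/mol. For a third medium, going from the gas phase to a conductor-like polarizable continuum model of water at B3LYP-D3(BJ)/ma-def2-SVP (with p functions on hydrogen), both on the geometries optimised in a conductor-like polarizable continuum model of acetonitrile, in electronic energy, lowers the barrier, counted from the separated molecules, by 5.3 kcal/mol.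

Where does the step lead? The geometry's own functional has a reaction energy in electronic energy between the minima at the two ends of the path at B3LYP-D3(BJ)/ma-def2-SVP (with p functions on hydrogen) in a conductor-like polarizable continuum model of acetonitrile that comes to -26.4 kcal/mol. The path also yields a reaction energy in electronic energy between the minima at the two ends of the path at ωB97M-V/def2-TZVP//B3LYP-D3(BJ)/ma-def2-SVP (with p functions on hydrogen) in a conductor-like polarizable continuum model of acetonitrile that comes to -22.1 kcal/mol. The step ends on a reaction energy in electronic energy between the separate, relaxed molecules of the two sides at ωB97M-V/def2-TZVP//B3LYP-D3(BJ)/ma-def2-SVP (with p functions on hydrogen) in a conductor-like polarizable continuum model of acetonitrile that comes to -21.6 kcal/mol. The blind forecast of -10.0 kcal/mol for the reaction energy in electronic energy between the separate, relaxed molecules of the two sides at ωB97M-V/def2-TZVP//B3LYP-D3(BJ)/ma-def2-SVP (with p functions on hydrogen) in a conductor-like polarizable continuum model of acetonitrile came out 11.6 kcal/mol too high.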